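What has to happen to the bonds in `FC(F)(F)O[C@H:7]([CH:4]=[CH2:9])[O:6][C:5]#[N:8]>>FC(F)(F)O/[CH:7]=[CH:4]\[CH2:9][N:8]=[C:5]=[O:6]`?

One bond has to be made, N8-C9, and one has to be broken, O6-C7. The step drawn here, read from left to right, is a [3,3]-sigmatropic rearrangement of an allylic cyanate or thiocyanate to an isocyanate or isothiocyanate.

Let us take it slowly, beginning with the left-hand structure, `[CH2:9]=[CH:4][C@H:7]([O:6][C:5]#[N:8])OC(F)(F)F`. C9 is a terminal methylene carbon, joined by a double bond to C4, which bears one hydrogen. C4 is bonded to C7, the stereocentre of the molecule. C7 carries four different partners: C4, a hydrogen, the oxygen of a trifluoromethoxy group, and O6. O6 links C7 to C5, and C5 is the carbon of a cyano group, joined by a triple bond to N8. Now read the atoms as one chain: C9, C4, C7, O6, C5, N8. The two atoms that must bond, N8 and C9, are its two ends. At the saddle point these six reacting atoms form a ring. The trifluoromethoxy group lies outside that ring, and its oxygen remains on C7 throughout.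

Four further bonds change as drawn. C5-O6 rises to a double bond. C7-C4 rises to a double bond as well. C4-C9 drops to a single bond, and N8-C5 drops from a triple to a double bond.

What is new in the product, `[O:6]=[C:5]=[N:8][CH2:9]/[CH:4]=[CH:7]\OC(F)(F)F`, is the isocyanate group, now attached through N8 to the methylene carbon C9. C7 has lost its stereocentre and now bears a hydrogen, the trifluoromethoxy oxygen and the new double bond to C4. That double bond is drawn cis, with the trifluoromethoxy oxygen and C9 on the same side.

Electronic energies in the gas phase, barriers from the reactant at its lowest located minimum; both levels on geometries from B3LYP-D3(BJ)/def2-SVP. From M06-2X/def2-TZVP to ωB97M-V/def2-TZVP this step's barrier goes from 21.7 kcal/mol to 19.5 kcal/mol: by -2.2 kcal/mol. In its class, 165 steps computed alike, the same change comes to -2.2 kcal/mol in the median and to between -2.8 kcal/mol and -1.1 kcal/mol in eight of ten: this step lies inside that span. The barrier at M06-2X/def2-TZVP with the class's median added came within 1.1 kcal/mol of the barrier at ωB97M-V/def2-TZVP in eight of ten or more of these steps: allow for as much on a next step of the class. Held against this step: the sum, 19.5 kcal/mol, lies 0.0 kcal/mol from the barrier at ωB97M-V/def2-TZVP, 19.5 kcal/mol: inside the allowance.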